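Two bonds must break in `C[C@H:4]1[O:2][C:3](=O)[CH2:8][CH:6]=[C:7]1c1cccc([N+](=O)[O-])c1>>C/[CH:4]=[C:7](\c1cccc([N+](=O)[O-])c1)[CH:6]=[CH2:8].O=[C:3]=[O:2]`: C8-C3 and C4-O2. No pair of atoms that stands apart in the reactant ends up joined, so what is made here is bond order and a free molecule: C8-C6 rises to a double bond, C7-C4 rises to a double bond, O2-C3 rises to a double bond, and C6-C7 drops to a single bond. The reactant `C[C@H:4]1[O:2][C:3](=O)[CH2:8][CH:6]=[C:7]1c1cccc([N+](=O)[O-])c1` is a six-membered lactone, and its ring runs C4, O2, C3, C8, C6, C7 and back to C4. C3 is the carbonyl carbon of the ester group, and O2 is the ring oxygen that links it to C4. C4 bears the methyl group and one hydrogen and is the stereocentre of the molecule. C7 bears a phenyl ring with its nitro group in the meta position. C6 and C7 share the one carbon-carbon double bond of the ring, and C8 is the methylene group between that double bond and the carbonyl carbon.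

Read around the ring, the two bonds that break flank C3 and O2, so C3 leaves with both its oxygens as carbon dioxide, `O=C=O`. What remains is the four-carbon chain C8, C6, C7, C4, and it is an open diene, `[CH2:8]=[CH:6]/[C:7](=[CH:4]/C)c1cccc([N+](=O)[O-])c1`. The chain carries a double bond at each end, one between C8 and C6 and one between C7 and C4, with a single bond between C6 and C7. No hydrogen moves: C8 keeps its two hydrogens as the terminal methylene group of the diene, and C6 and C4 keep one each. In the diene C4 is an alkene carbon, so the stereocentre of the reactant is gone. The ring is gone too, and one molecule has become two. All six bond changes belong to one step, with one saddle point between the reactant and the two products. How high does that saddle point stand above the lactone?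

Energies are electronic, at B3LYP-D3(BJ)/def2-SVP; the barrier is counted from the minimum at the reactant end of the path; each number in a solvent rests on single points at the gas-phase geometries and is set against the gas phase; 0.5 kcal/mol or less counts as about the same. The calculated path from the lactone to the two products has a barrier of 37.1 kcal/mol in the gas phase. Acetonitrile lowers the barrier by 2.0 kcal/mol in the conductor-like model and lowers it by 1.6 kcal/mol in SMD. Toluene lowers the barrier by 1.0 kcal/mol in the conductor-like model and lowers it by 0.7 kcal/mol in SMD. Acetonitrile leaves the barrier 1.0 kcal/mol below where toluene leaves it, both in the conductor-like model. Charges are IAO charges. The labelled atoms are, as drawn, the ring atoms C4, O2, C3, C8, C6 and C7, and at them C8-C3 and C4-O2 break, C8-C6, C7-C4 and O2-C3 each rises to a double bond, and C6-C7 drops to a single bond. The labelled atoms bear about as much charge, whatever its sign, at the transition state as at the reactant end of the path. In every 100 steps computed alike whose labelled atoms bear about as much charge, signs aside, at the transition state, acetonitrile in the conductor-like model lowers the barrier in 51, raises it in 16 and leaves it about the same in 33: this step belongs to the 51 with the lower barrier; in SMD acetonitrile lowers this step's barrier.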